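`CC(=O)[N-:2]/[N+:1](C)=[N:6]/C.CO/[CH:9]=[CH:8]/C>>CO[C@H:9]1[N:6](C)[N:1](C)[N:2](C(C)=O)[C@@H:8]1C`

`C/[N:6]=[N+:1](\C)[N-:2]C(=O)C(F)(F)F.CO/[CH:9]=[CH:8]/C>>CO[C@H:9]1[N:6](C)[N:1](C)[N:2](C(=O)C(F)(F)F)[C@@H:8]1C`

Each of the two reactions drawn here, read from left to right, is a 1,3-dipolar cycloaddition of an azimine to an alkene.

The single change between the two structures lies in the acyl group: the three hydrogen atoms on the methyl carbon of the acetyl member are three fluorine atoms in the trifluoroacetyl member. This group stands on N2, one end of the dipole and an atom that takes up a new bond; its carbonyl carbon is joined directly to N2, and the carbon that carries the changed atoms is joined to that carbonyl carbon. Everything else is common to the two members. The dipole is a chain of three nitrogen atoms: N2 carries the formal negative charge, the central N1 the formal positive charge and a methyl group, and N6 at the other end a methyl group, with a double bond between N1 and N6. The partner is one and the same alkene, with a methoxy group on C9 and a methyl group on C8. In each reaction two bonds form, N6-C9 and N2-C8. N6-N1 drops to a single bond, and so does C9-C8. No bond is drawn as breaking. Each product is a neutral, saturated five-membered ring of three nitrogen atoms and two carbon atoms. Around this ring the atoms run C9, N6, N1, N2, C8, with the methoxy group on C9, methyl groups on N6, N1 and C8, and on N2 the acyl group of the member concerned.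

The zero of both barriers is the separated molecules; the numbers compared are electronic energies in the gas phase; no structure is optimised anew for either level: the geometries are those of B3LYP-D3(BJ)/def2-SVP; gaps of 1.0 kcal/mol or less are left uncalled.

The barriers at B3LYP-D3(BJ)/def2-SVP are 9.1 kcal/mol for the acetyl member and 6.4 kcal/mol for the trifluoroacetyl member: the trifluoroacetyl member has the lower barrier, by 2.7 kcal/mol.

At ωB97M-V/def2-TZVP the barrier is 16.6 kcal/mol for the acetyl member and 15.5 kcal/mol for the trifluoroacetyl member: the two lie 1.1 kcal/mol apart, and the trifluoroacetyl member has the lower barrier.

The change from B3LYP-D3(BJ)/def2-SVP to ωB97M-V/def2-TZVP moves the acetyl member's barrier by +7.5 kcal/mol and the trifluoroacetyl member's by +9.1 kcal/mol; the trifluoroacetyl member's barrier less the acetyl member's makes a gap of -2.7 kcal/mol before the change and of -1.1 kcal/mol after, a move of 1.6 kcal/mol.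

For the 189 pairs counted in this class, which 162 reactions make up, the median size of a barrier's move is 7.7 kcal/mol, that of a gap's move 0.8 kcal/mol; 1.4 kcal/mol or less is the move of eight gaps in ten; the order that is called at B3LYP-D3(BJ)/def2-SVP, in 117 pairs, stands at ωB97M-V/def2-TZVP in 91, is turned round in none and is too close to call in 26; this pair is one of those counted.

Where a further pair of the class comes in, the gap at ωB97M-V/def2-TZVP is usually found within 1.4 kcal/mol of the gap at B3LYP-D3(BJ)/def2-SVP; against a gap's 0.8 kcal/mol, a barrier's own median move is 7.7 kcal/mol: twice as much or more; these numbers leave aside how near either level comes to the truth.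

Here the gap moves by 1.6 kcal/mol, which is beyond the allowance of 1.4 kcal/mol; and the order stands: the lower barrier is the trifluoroacetyl member's at B3LYP-D3(BJ)/def2-SVP and at ωB97M-V/def2-TZVP.

How often such an estimate holds was counted on some computed cases of the class; for further cases it may hold less often.

The members are compared by their exo transition states, and the endo ones are left out. Endo and exo go by the alkene's methyl group here, and not by its ether group.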